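Two bonds have to be made in `FC(F)c1ccc([C:3]#[N+:1][S-:9])cc1.N#C[C:8]#[C:5]C#N>>N#C[c:8]1[c:3](-c2ccc(C(F)F)cc2)[n:1][s:9][c:5]1C#N`: C3-C8 and S9-C5. C3 carries the aryl ring with its difluoromethyl group, and C5 and C8 each carry a cyano group. The step drawn here, read from left to right, is a 1,3-dipolar cycloaddition of a nitrile sulfide to an alkyne.

What has to be known before anyone quotes a barrier for this saddle point? Which kind of energy is meant, and counted from which zero? A figure stays open to dispute until both are fixed. The terms come now: barriers are counted from the separated molecules; unless something else is named they are given in electronic energy, in the gas phase, at ωB97M-V/def2-TZVP//B3LYP-D3(BJ)/def2-SVP.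

What does the bare electronic energy say? The saddle point carries a 3.4 kcal/mol barrier in electronic energy above the separated molecules at ωB97M-V/def2-TZVP//B3LYP-D3(BJ)/def2-SVP in the gas phase. Does the zero-point energy of the vibrations alter that figure? With it included, the calculation arrives at a 3.7 kcal/mol barrier in electronic energy with zero-point energy above the separated molecules at ωB97M-V/def2-TZVP//B3LYP-D3(BJ)/def2-SVP in the gas phase. Enthalpy is the next question, and its answer is a 3.4 kcal/mol barrier in enthalpy above the separated molecules at ωB97M-V/def2-TZVP//B3LYP-D3(BJ)/def2-SVP in the gas phase. Free energy is the next test, and the calculation reports a 14.3 kcal/mol barrier in free energy (harmonic, 1 atm) above the separated molecules at ωB97M-V/def2-TZVP//B3LYP-D3(BJ)/def2-SVP in the gas phase. What happens when the low modes get a separate treatment? Grimme's scheme brings a 15.3 kcal/mol barrier in free energy (low modes after Grimme, 1 atm) above the separated molecules at ωB97M-V/def2-TZVP//B3LYP-D3(BJ)/def2-SVP in the gas phase.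

Which standard state lies under those free energies? The standard state of a free energy for dissolved species is the reference concentration at which each species is taken to stand, given per litre and not as a pressure. On that footing the harmonic treatment has a 12.4 kcal/mol barrier in free energy (harmonic, 1 M) above the separated molecules at ωB97M-V/def2-TZVP//B3LYP-D3(BJ)/def2-SVP in the gas phase. The treatment of the low modes has a 13.4 kcal/mol barrier in free energy (low modes after Grimme, 1 M) above the separated molecules at ωB97M-V/def2-TZVP//B3LYP-D3(BJ)/def2-SVP in the gas phase.

Every figure so far starts from the separated molecules. Is that the right zero? The two partners also form a complex, and the count can begin there. From that minimum the saddle point carries a 9.1 kcal/mol barrier in electronic energy above the complex of the two partners at ωB97M-V/def2-TZVP//B3LYP-D3(BJ)/def2-SVP in the gas phase. The same zero, with the low modes after Grimme, has a 10.0 kcal/mol barrier in free energy (low modes after Grimme, 1 atm) above the complex of the two partners at ωB97M-V/def2-TZVP//B3LYP-D3(BJ)/def2-SVP in the gas phase. How far apart do the two zeros lie? Counted from the complex of the two partners the barrier in electronic energy at B3LYP-D3(BJ)/def2-SVP in the gas phase is 7.8 kcal/mol higher than counted from the separated molecules. The depth of the complex is no sharp number here: in a double-zeta basis close partners borrow each other's basis functions, and that lowers both the complex and the transition state by a few kcal/mol against the separated molecules.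

Where does the step lead? The path ends with a reaction energy of -68.9 kcal/mol in electronic energy between the minima at the two ends of the path at B3LYP-D3(BJ)/def2-SVP in the gas phase. The step delivers a reaction energy of -82.9 kcal/mol in electronic energy between the minima at the two ends of the path at ωB97M-V/def2-TZVP//B3LYP-D3(BJ)/def2-SVP in the gas phase.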